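B: Take `OC[C@H](O)[C@H](O)[C@@H]([C@@H](O)C1NNC(=S)NN1)[OH:5].CC(C)[C:8](=O)[n+:1]1ccc(N2CCCC2)cc1.CC(=O)[O-:3]>>CC(C)[C:8](=O)[O:5][C@@H]([C@@H](O)[C@@H](O)CO)[C@@H](O)C1NNC(=S)NN1.CC(=O)[OH:3].c1c[n:1]ccc1N1CCCC1`: at the transition state, where does H5 stand between O5 and O3, and where does C8 stand between O5 and N1?

A: What happens here is an acyl transfer from an acyl pyridinium ion to an alcohol, with a carboxylate taking the proton.

B: Read me the structures. What sits on the reacting atoms?

A: C8 is the carbonyl carbon of the isobutyryl pyrrolidinopyridinium. It bears an isopropyl group and the carbonyl oxygen, and it is bonded to N1, the ring nitrogen with the formal positive charge. A pyrrolidine ring sits on the six-membered ring, para to N1.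

B: And the other partners?

A: O5 is one of five hydroxyl oxygens on the open chain of the substrate, and H5 is its hydrogen. The chain carries a six-membered ring with four nitrogens and a thiocarbonyl group. One carbon stands between the carbon bearing O5 and that ring. O3 is an oxygen of the acetate, which has the formal negative charge.

B: What has to change?

A: O5-C8 forms and C8-N1 breaks. O5-H5 breaks and H5-O3 forms.

B: How long are C8-N1 and O5-H5 in the reactant?

A: The computation finds C8-N1 at 1.47 Å at the reactant end and an O5-H5 distance of 1.00 Å at the reactant end of the path.

B: And O5-C8 and H5-O3 in the products?

A: Computed, they stand at an O5-C8 distance of 1.38 Å in the path's last minimum and an H5-O3 distance of 0.98 Å at the product end of the path.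

B: Now the transition state. How long is each of them there?

A: The computed structure shows O5-C8 at 2.03 Å and H5-O3 at 1.08 Å and C8-N1 at 1.53 Å and O5-H5 at 1.36 Å in the transition state.

B: How much of each bond is present at that geometry?

A: Here, Wiberg bond orders are those of GFN2-xTB. Around C8 the bonds show an O5-C8 bond order of 0.27 at the transition state and a C8-N1 bond order of 0.84.

B: And around H5?

A: There the computation gives an O5-H5 bond order of 0.23 and an H5-O3 bond order of 0.60.

B: How high does the barrier lie, then?

A: For the energies, the measure is gas-phase electronic energy, from the starting minimum; in that minimum the molecules form one complex. OrbMol v2 (a neural network potential) gave energies and structures. The potential stands in for ωB97M-V with def2-TZVPD. A small network taught on like steps at the potential's target DFT level corrected each electronic energy.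

B: And the height?

A: The calculation gives a 9.4 kcal/mol barrier. Just one starting conformer and arrangement of the partners was followed.

B: Where does the step finish?

A: The computed step has an energy change of -7.6 kcal/mol between the two end minima, the products lying together as one complex. Zero-point energy is left out of the electronic energies, while a hydrogen moves in this step. Not drawn is a hydrogen bond at the start, from a hydroxyl hydrogen of the substrate that stays on its atom to a carboxylate oxygen of the acetate (two bonds from O3). Not drawn is a hydrogen bond at all three points, from a hydroxyl hydrogen that stays on its atom to an oxygen (two bonds from O3). The drawing leaves out a hydrogen bond from a hydrogen on nitrogen of the substrate that stays on its atom to O3, present at the start. The path ends with the pyridine off the carbon, and a shallow adduct in between cannot be ruled out at the reference level.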